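Groups at the reacting atoms are where I start, with the reaction as drawn: `CO[C:1](OC)=[C:8]=O.C[C:6]#[CH:5]>>CO[C:1]1(OC)[C:8](=O)[C:6](C)=[CH:5]1`. As drawn, from left to right, this step is a [2+2] cycloaddition of a ketene with an alkyne to a cyclobutenone. On the left stands the ketene `CO[C:1](OC)=[C:8]=O`, and two methoxy groups sit on its C1. Its C8 is the central carbon of the pair of adjacent double bonds, bonded to C1 on one side and to the ketene oxygen on the other. The partner is the alkyne `C[C:6]#[CH:5]`, propyne: a methyl group sits on C6, and C5 is the terminal carbon with one hydrogen. C6-C5 is the triple bond. On the right stands one molecule, the cyclobutenone `CO[C:1]1(OC)[C:8](=O)[C:6](C)=[CH:5]1`. Two bonds are new there: C1-C5 and C8-C6. Note the pairing: the methoxy-bearing C1 ends up bonded to the hydrogen-bearing C5, and the carbonyl carbon C8 to the methyl-bearing C6. C1-C8 drops to a single bond. C6-C5 is drawn double on the right. Neither of these two is gone from the drawing. The ring in the product has four members, all carbon. On the right, C1 is a saturated ring carbon, and C8 is a ring carbonyl carbon. Each reaction energy is the difference between the separate, relaxed molecules of the two sides: what the product side has, less what the reactant side has; in this class two molecules become one; geometries, harmonic frequencies and energies are all computed at B3LYP-D3(BJ)/def2-SVP in the gas phase. A correction of +4.1 kcal/mol leads from this step's reaction energy of -59.7 kcal/mol in electronic energy to -55.6 kcal/mol with zero-point energy. Every vibration keeps some energy even at absolute zero, its zero-point energy; two molecules end as one, so free motion has turned into further vibrations, and the product side holds more zero-point energy. Across all classes, over 22,029 computed steps in which two molecules become one (none larger than 28 non-hydrogen atoms), the median of the corrections is +4.5 kcal/mol and four in five fall between +3.4 kcal/mol and +5.6 kcal/mol; for a step whose class is not counted, that gives: electronic reaction energy plus 4.5 kcal/mol, margin 1.1 kcal/mol. That count is mostly of cycloadditions, though, and a whole class of any kind can lie outside its margin. Within the class, over 76 counted steps, the correction has its median at +4.0 kcal/mol; +3.5 kcal/mol to +5.2 kcal/mol holds four of five; the step told here stands inside that range. To estimate the reaction energy with zero-point energy of a further step of this class, add 4.0 kcal/mol to its electronic reaction energy and allow 1.2 kcal/mol, as far as that range reaches from the median; the two margins come from how far the corrections scatter; the error of the level itself is in neither. Here the rule by the count of molecules yields -55.2 kcal/mol and the calculation -55.6 kcal/mol: a gap of 0.4 kcal/mol, inside that rule's margin of 1.1 kcal/mol. With the class's median instead, -59.7 kcal/mol plus 4.0 kcal/mol makes -55.7 kcal/mol, 0.1 kcal/mol away from the computed -55.6 kcal/mol, inside the class's margin of 1.2 kcal/mol; on this step the class's rule is the closer of the two.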